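What is the barrier of the step `COC(=O)[C:9](C#N)=[N+:8]=[N-:5].O=S(=O)(c1ccc(Cl)cc1)[C:3]#[N:6]>>COC(=O)[C@@:9]1(C#N)[N:8]=[N:5][N:6]=[C:3]1S(=O)(=O)c1ccc(Cl)cc1`, and how does the number depend on the kind of energy and on where the count starts?

Two new bonds have to be made, C9-C3 and N5-N6, and as drawn no bond is broken outright. Of the bonds already present, C9-N8 drops to a single bond. The triple bond C3-N6 becomes a double bond. Closing both new bonds gives a ring of five atoms: C9, N8, N5, N6 and C3. The ester and cyano groups stay on C9, and the sulfonyl group stays on C3. The step drawn here, read from left to right, is a 1,3-dipolar cycloaddition of a diazo compound to a cyano group.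

How high does the saddle point lie? Which kind of energy is being quoted, and from which zero?

For the answer, unless something else is named, barriers are counted from the separated molecules and given in electronic energy, in the gas phase, at ωB97M-V/def2-TZVP//B3LYP-D3(BJ)/def2-SVP. In the calculation, the bare electronic energy gives the step a barrier of 21.5 kcal/mol above the separated molecules, in electronic energy at ωB97M-V/def2-TZVP//B3LYP-D3(BJ)/def2-SVP in the gas phase. Zero-point energy comes in next, and the step then has a barrier of 22.0 kcal/mol above the separated molecules, in electronic energy with zero-point energy at ωB97M-V/def2-TZVP//B3LYP-D3(BJ)/def2-SVP in the gas phase.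

The enthalpy of activation is the difference in heat content between the transition state and the reactants at constant pressure. For this step the computed value is a barrier of 21.6 kcal/mol above the separated molecules, in enthalpy at ωB97M-V/def2-TZVP//B3LYP-D3(BJ)/def2-SVP in the gas phase.

The next kind is free energy, where the step carries a barrier of 35.7 kcal/mol above the separated molecules, in free energy (harmonic, 1 atm) at ωB97M-V/def2-TZVP//B3LYP-D3(BJ)/def2-SVP in the gas phase. The treatment of the low modes is a further choice, and that choice gives a barrier of 37.0 kcal/mol above the separated molecules, in free energy (low modes after Grimme, 1 atm) at ωB97M-V/def2-TZVP//B3LYP-D3(BJ)/def2-SVP in the gas phase. The standard state is the last choice among the kinds of energy. For the harmonic treatment it brings a barrier of 33.9 kcal/mol above the separated molecules, in free energy (harmonic, 1 M) at ωB97M-V/def2-TZVP//B3LYP-D3(BJ)/def2-SVP in the gas phase. For the Grimme treatment it brings a barrier of 35.1 kcal/mol above the separated molecules, in free energy (low modes after Grimme, 1 M) at ωB97M-V/def2-TZVP//B3LYP-D3(BJ)/def2-SVP in the gas phase.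

From where is the barrier counted? The two partners also form a complex at the reactant end of the path, and that minimum is a zero of its own. Counted from there, the step has a barrier of 29.6 kcal/mol above the complex of the two partners, in electronic energy at ωB97M-V/def2-TZVP//B3LYP-D3(BJ)/def2-SVP in the gas phase. In free energy, the same zero gives a barrier of 30.9 kcal/mol above the complex of the two partners, in free energy (low modes after Grimme, 1 atm) at ωB97M-V/def2-TZVP//B3LYP-D3(BJ)/def2-SVP in the gas phase. Counted from the complex of the two partners the barrier in electronic energy at B3LYP-D3(BJ)/def2-SVP in the gas phase is 11.6 kcal/mol higher than counted from the separated molecules. The depth of the complex is no sharp number here: in a double-zeta basis close partners borrow each other's basis functions, and that lowers both the complex and the transition state by a few kcal/mol against the separated molecules.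

Where does the step lead? The path has a reaction energy of 8.1 kcal/mol between the minima at the two ends of the path, in electronic energy at B3LYP-D3(BJ)/def2-SVP in the gas phase. It also has a reaction energy of 3.8 kcal/mol between the minima at the two ends of the path, in electronic energy at ωB97M-V/def2-TZVP//B3LYP-D3(BJ)/def2-SVP in the gas phase.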